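Start with the two partners as drawn. In the azide `COC(=O)[N:7]=[N+:1]=[N-:3]` an ester group sits directly on N7: its carbonyl carbon is bonded to that nitrogen. N7 is joined to the middle nitrogen, N1, and N1 is joined to N3, the terminal nitrogen, which carries no group at all. In the alkyne `CO[C:6]#[C:8]C` the triple bond runs between C6 and C8. C6 carries a methoxy group through its oxygen, and C8 carries a methyl group.

The azide therefore has two different outer nitrogens, and the alkyne has two different carbons, so there are two ways of joining them. Either way, two new bonds form and the product is a five-membered ring of three nitrogens and two carbons. One way runs `COC(=O)[N:7]=[N+:1]=[N-:3].CO[C:6]#[C:8]C>>COC(=O)[n:7]1[n:1][n:3][c:6](OC)[c:8]1C`. Here N7-C8 forms and N3-C6 forms, and the product is `COC(=O)n1nnc(OC)c1C`, with the methyl-bearing carbon as neighbour to the ring nitrogen that holds the ester group. The other way runs `COC(=O)[N:7]=[N+:1]=[N-:3].CO[C:6]#[C:8]C>>COC(=O)[n:7]1[n:1][n:3][c:8](C)[c:6]1OC`. Here N7-C6 forms and N3-C8 forms, and the product is `COC(=O)n1nnc(C)c1OC`, with the methoxy-bearing carbon as that neighbour.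

The starting materials are identical, and only the pairing of the atoms differs. That leaves a few plain questions for a chemist planning this ring. How far has each new bond come at each transition state? How high is each barrier? Where does the charge sit on the reacting atoms, and does any of it go with the barrier?

Two definitions come in here, for the bonds and for the atoms. Bond orders are Wiberg bond orders in the IAO basis and charges are IAO charges, at B3LYP-D3(BJ)/def2-SVP.

Take the pairing with N7 on C8. N7-C8 has covered 19% of the way to its product bond order at the transition state of the methoxy-bearing carbon at terminal nitrogen path, and N3-C6 has covered 23% of the way to its product bond order. Now take the pairing with N7 on C6. N7-C6 has covered 13% of the way to its product bond order at the transition state of the methoxy-bearing carbon at substituted nitrogen path, and N3-C8 has covered 29% of the way to its product bond order. The transition state is early in both paths.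

How high are these two transition states? Energies are given in electronic energy at ωB97M-V/def2-TZVP//B3LYP-D3(BJ)/def2-SVP in the gas phase and a barrier is counted from the separated molecules, unless something else is named. In the calculation, going from the methoxy-bearing carbon at substituted nitrogen path to the methoxy-bearing carbon at terminal nitrogen path raises the barrier in electronic energy above the separated molecules at ωB97M-V/def2-TZVP//B3LYP-D3(BJ)/def2-SVP in the gas phase by 6.6 kcal/mol, from 17.3 kcal/mol to 23.9 kcal/mol. On that count, the methoxy-bearing carbon at substituted nitrogen path is favoured over the methoxy-bearing carbon at terminal nitrogen path, of the paths computed. Beside it stands a second comparison, in which the barrier in electronic energy above the separated molecules at B3LYP-D3(BJ)/def2-SVP in the gas phase on the methoxy-bearing carbon at substituted nitrogen path, 9.3 kcal/mol, is lower than that on the methoxy-bearing carbon at terminal nitrogen path, 16.3 kcal/mol.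

What about the two ring products themselves? For these, the reaction energy in electronic energy between the separate, relaxed molecules of the two sides at ωB97M-V/def2-TZVP//B3LYP-D3(BJ)/def2-SVP in the gas phase on the methoxy-bearing carbon at terminal nitrogen path, -75.4 kcal/mol, is lower than that on the methoxy-bearing carbon at substituted nitrogen path, -70.1 kcal/mol.

Back to the transition states, atom by atom, beginning with the terminal nitrogen and the two alkyne carbons. The calculation places -0.13 e on N3 at the transition state of the methoxy-bearing carbon at terminal nitrogen path, 0.11 e on C6 and -0.04 e on C8. The other pairing shows -0.11 e on N3 at the transition state of the methoxy-bearing carbon at substituted nitrogen path, 0.20 e on C6 and -0.10 e on C8.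

That leaves N7, the nitrogen with the ester group on it. At this atom, the charge on N7 at the transition state of the methoxy-bearing carbon at terminal nitrogen path, -0.23 e, is more positive than that at the transition state of the methoxy-bearing carbon at substituted nitrogen path, -0.30 e. Does the barrier go along with the charge on N7 at the transition state?

In this pair the lower barrier in electronic energy above the separated molecules at ωB97M-V/def2-TZVP//B3LYP-D3(BJ)/def2-SVP in the gas phase goes with the more negative charge on N7 at the transition state.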